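`c1ccc(S[C:6]([CH:2]=[CH2:1])=[CH2:7])cc1.FC(F)[CH:8]=[O:3]`

Look at the ring of six atoms at the saddle point, the ring in which the bonds change: C1, C2, C6, C7, C8 and O3, in the step `c1ccc(S[C:6]([CH:2]=[CH2:1])=[CH2:7])cc1.FC(F)[CH:8]=[O:3]>>FC(F)[C@H:8]1[CH2:7][C:6](Sc2ccccc2)=[CH:2][CH2:1][O:3]1`.

The step drawn here, read from left to right, is a hetero-Diels-Alder reaction of a diene with a heterodienophile.

What must change as you go round that ring? In the drawing, C7 and C1 are the two methylene ends of the diene `[CH2:1]=[CH:2][C:6](=[CH2:7])Sc1ccccc1`, and C6, between C7 and C2, carries the phenylthio group. The aldehyde `[O:3]=[CH:8]C(F)F` offers C8 and O3, with the difluoromethyl group on C8. C7-C8 forms and C1-O3 forms: those are the two new bonds. C8-O3 drops to a single bond, C7-C6 drops to a single bond, C2-C1 drops to a single bond, and C6-C2 rises to a double bond. The calculation locates an exo transition state, with the difluoromethyl group as the reference. That saddle point and the minima on both sides were optimised at B3LYP-D3(BJ)/def2-SVP in the gas phase, and every other level here is a single point on those geometries. How high is the barrier, and how far does its number differ from level to level?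

One convention before any number: unless something else is named, an energy here is an electronic energy at B3LYP-D3(BJ)/def2-SVP in the gas phase and a barrier is counted from the separated molecules. What, then, does the step cost at the level of the geometry? The calculation finds a barrier of 9.0 kcal/mol at B3LYP-D3(BJ)/def2-SVP in the gas phase, in electronic energy, above the separated molecules. Now keep the geometries and take the single points, one functional after another. The step carries a barrier of 14.6 kcal/mol at B3LYP/6-31G(d)//B3LYP-D3(BJ)/def2-SVP in the gas phase, in electronic energy, above the separated molecules. With that basis set kept, the next single point carries a barrier of 8.4 kcal/mol at B3LYP-D3(BJ)/6-31G(d)//B3LYP-D3(BJ)/def2-SVP in the gas phase, in electronic energy, above the separated molecules. Now a different functional, in two basis sets: what does it give? You meet a barrier of 14.0 kcal/mol at ωB97X-D/6-311+G(d,p)//B3LYP-D3(BJ)/def2-SVP in the gas phase, in electronic energy, above the separated molecules. The remaining level delivers a barrier of 16.0 kcal/mol at ωB97X-D/def2-TZVP//B3LYP-D3(BJ)/def2-SVP in the gas phase, in electronic energy, above the separated molecules.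

And what separates the two sides of the step? The geometry's own level reports a reaction energy of -35.6 kcal/mol at B3LYP-D3(BJ)/def2-SVP in the gas phase, in electronic energy, between the separate, relaxed molecules of the two sides. From the single points you read a reaction energy of -30.9 kcal/mol at B3LYP/6-31G(d)//B3LYP-D3(BJ)/def2-SVP in the gas phase, in electronic energy, between the separate, relaxed molecules of the two sides, and then a reaction energy of -35.6 kcal/mol at B3LYP-D3(BJ)/6-31G(d)//B3LYP-D3(BJ)/def2-SVP in the gas phase, in electronic energy, between the separate, relaxed molecules of the two sides. The other functional gives you a reaction energy of -35.6 kcal/mol at ωB97X-D/6-311+G(d,p)//B3LYP-D3(BJ)/def2-SVP in the gas phase, in electronic energy, between the separate, relaxed molecules of the two sides, and then a reaction energy of -34.7 kcal/mol at ωB97X-D/def2-TZVP//B3LYP-D3(BJ)/def2-SVP in the gas phase, in electronic energy, between the separate, relaxed molecules of the two sides.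

Now set each barrier beside the one from the geometry's own level, taking the levels in the same order. How far apart are they? For the opening single point, in electronic energy in the gas phase, the change from B3LYP-D3(BJ)/def2-SVP to B3LYP/6-31G(d)//B3LYP-D3(BJ)/def2-SVP raises the barrier, counted from the separated molecules, by 5.6 kcal/mol. For the next, in electronic energy in the gas phase, the change from B3LYP-D3(BJ)/def2-SVP to B3LYP-D3(BJ)/6-31G(d)//B3LYP-D3(BJ)/def2-SVP moves the barrier, counted from the separated molecules, by 0.6 kcal/mol: the two values count as about the same. Turning to the other functional, in electronic energy in the gas phase, the change from B3LYP-D3(BJ)/def2-SVP to ωB97X-D/6-311+G(d,p)//B3LYP-D3(BJ)/def2-SVP raises the barrier, counted from the separated molecules, by 5.0 kcal/mol. And for the remaining level, in electronic energy in the gas phase, the change from B3LYP-D3(BJ)/def2-SVP to ωB97X-D/def2-TZVP//B3LYP-D3(BJ)/def2-SVP raises the barrier, counted from the separated molecules, by 7.0 kcal/mol.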